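Question: for the fragmentation `C[N:7](N)/[C:4](N)=[N:1]\[CH2:9]C>>C[N:7](N)[CH2:9]C.N[C:4]#[N:1]`, how high is the barrier, and what do the changing bonds look like at the saddle point?

The forecaster could see the drawn structures, the list of changing bonds and the setting of the calculation; it could see no computed number. The reactant `C[N:7](N)/[C:4](N)=[N:1]\[CH2:9]C` carries an ethyl group on N1 through C9, and C4 is bonded to N1, to N7 and to an amino group. In the products `C[CH2:9][N:7](C)N` and `[N:1]#[C:4]N`, C9 sits on N7. C9-N7 forms, C9-N1 breaks and N7-C4 breaks. The reacting atoms C9, N1, C4 and N7 make a ring of four atoms at the transition state.

The forecaster reasoned that a small ring of this kind would be costly. It reasoned that a saturated carbon handed over from the front could not bond well to both nitrogens at once. A shift of an alkyl group was therefore expected to carry a very high barrier. The forecaster thought that the amino group on N7 would make that nitrogen somewhat more nucleophilic, and that the primary carbon could bear some cationic character, so that the barrier should not go much higher than its guess. For C9-N1 the forecaster pictured the ethyl group as a weakly bound cation between the two nitrogens, so this bond should be substantially stretched. For N7-C4 the forecaster argued that C4 would have to keep hold of N7 to bring N7 near C9. It reasoned that the lone pair on N7 would turn toward C9, and that this should cost conjugation with C4 and stretch the bond somewhat. With the alkyl transfer pictured as partly done and the cleavage of N7-C4 as less advanced, the forecaster judged that the transition state would be central.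

Bond orders (Wiberg, IAO basis) and IAO charges are ours, at B3LYP-D3(BJ)/def2-SVP on the geometries of the RGD1 data set. The saddle point and the energies are that set's own: electronic energies at B3LYP-D3/TZVP in the gas phase, each side as the set optimised it, each molecule on its own. The set assigned the saddle point to this reaction with a trained classifier, and it reports no path followed from it at a DFT level.

The geometry comes first. The optimised saddle point has a C9-N1 distance of 2.36 Å at the transition state. On this distance: the forecast of 2.05 Å for C9-N1 came out 0.31 Å too short. The other breaking bond appears with an N7-C4 distance of 1.52 Å. The forecast of 1.60 Å for N7-C4 came out 0.08 Å too long, which counts as a hit. The forming bond shows a C9-N7 distance of 2.14 Å.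

Next, how far has each bond come in bond order? Here C9-N1 stands at 63% of its change in bond order, and N7-C4 stands at 23% of its change in bond order. For the new bond, C9-N7 stands at 40% of its change in bond order. The bond that gains order appears as C4-N1 with a bond order of 2.05. Over the set, on average the three forming and breaking bonds stand at 42% of their change in bond order. As to where the saddle point stands, the blind forecast that the transition state would be central holds: this is a central transition state.

The energies remain. The two sides differ by a 15.2 kcal/mol reaction energy. For the way back the data set has a reverse barrier above the separate products that comes to 65.9 kcal/mol. In the forward direction the calculation finds a barrier above the reactant that comes to 81.1 kcal/mol. Against that figure, the blind forecast of 85.0 kcal/mol for the barrier came out 3.9 kcal/mol too high.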